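The forecaster saw the structures, the bonds that change, the level and the medium. It saw no number of the calculation. So I start where it started, with the drawing.

I write the step down: `C1CC1[N+:3](=[CH2:8])[O-:4].C1COC(C[C:7]#[CH:6])O1>>C1COC(C[C:7]2=[CH:6][CH2:8][N:3](C3CC3)[O:4]2)O1`.

The step drawn here, read from left to right, is a 1,3-dipolar cycloaddition of a nitrone to an alkyne.

Partner A is `[CH2:8]=[N+:3]([O-:4])C1CC1`, which bears N3, O4 and C8, and partner B is `[CH:6]#[C:7]CC1OCCO1`, which bears C6 and C7.

I read partner A atom by atom. C8 carries two hydrogens and a double bond to N3. N3 carries the positive charge and the cyclopropyl group. O4 carries the negative charge.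

Now partner B. C6 is the end of the triple bond and carries one hydrogen. C7 carries the methylene group that leads to a ring with two oxygens.

Two bonds form: C8-C6 and O4-C7. C8-N3 drops to a single bond. C6-C7 drops to a double bond. The product has a new ring of five atoms.

Now the forecast, told in order. The forecaster expected one transition state with both new bonds partly formed. It mistook C8 for the more nucleophilic end, which in a nitrone is the oxygen, and it reasoned that C6 would be the open end of the alkyne. It expected C8-C6 to be the more advanced bond, and it expected O4-C7 at the more substituted C7 to lag. It guessed a length for each of the two.

Then the height. The forecaster argued that an alkyne lacking electron-withdrawing activation would be a weak dipolarophile. It reasoned that the frontier-orbital gap would not be small. It thought the cyclopropyl group on N3 would add to the barrier only modestly. It assumed the remote ring with two oxygens would add a conformational cost. It concluded with one figure for the barrier above the complex.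

Last, the look of the transition state. The forecaster argued that both new bonds would still be long and that turning a triple bond into a ring would release a great deal of energy. Therefore it judged that the transition state would be early.

I turn to the calculation and commit to one item at a time. The path has a single stage. Its saddle point has a single imaginary frequency of 416i cm-1.

I begin with C8-C6. The optimised saddle point has C8-C6 measuring 2.11 Å at the transition state. The forecast of 2.20 Å for C8-C6 came out 0.09 Å too long, which counts as a hit. The finished ring has C8-C6 measuring 1.51 Å at the product end of the path.

Now O4-C7. The same saddle point has O4-C7 measuring 2.24 Å at the transition state. The forecast of 2.32 Å for O4-C7 came out 0.08 Å too long, which counts as a hit. The finished ring has O4-C7 measuring 1.37 Å at the product end of the path.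

How is the motion shared out? Of the stretching of the two forming bonds in the imaginary mode, C8-C6 makes up 70%. Of the stretching of the two forming bonds in the imaginary mode, O4-C7 makes up 30%.

Bond orders are my next tool, and the bond orders are of Wiberg's kind, in the IAO basis and the charges are IAO charges, at B3LYP-D3(BJ)/def2-SVP. The saddle point has a bond order of 0.39 for C8-C6 at the transition state and a bond order of 0.27 for O4-C7. The old frame shows a bond order of 1.37 for C8-N3, a bond order of 2.49 for C6-C7 and a bond order of 1.23 for N3-O4.

How far have the new bonds come? C8-C6 stands at 38% of its change in bond order, and O4-C7 stands at 26% of its change in bond order. The two forming bonds have made 32% of their change in bond order on average, with a synchronicity of 0.80 at the transition state. The blind forecast that the transition state would be early holds: this is an early transition state.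

Next I want the frontier orbitals. Partner A has the HOMO of partner A at -6.1 eV at B3LYP-D3(BJ)/def2-SVP and the LUMO of partner A at -0.7 eV at B3LYP-D3(BJ)/def2-SVP. Partner B has the HOMO of partner B at -7.0 eV at B3LYP-D3(BJ)/def2-SVP and the LUMO of partner B at 1.1 eV at B3LYP-D3(BJ)/def2-SVP. The gap from the HOMO of partner A to the LUMO of partner B at B3LYP-D3(BJ)/def2-SVP, 7.2 eV, is larger than the gap from the HOMO of partner B to the LUMO of partner A at B3LYP-D3(BJ)/def2-SVP, 6.3 eV.

What do the charges do on the reacting atoms? I take each atom at both points. C8 carries -0.27 e on C8 at the reactant end of the path and -0.18 e on C8 at the transition state. O4 carries -0.52 e on O4 at the reactant end of the path and -0.47 e on O4 at the transition state. C6 carries -0.24 e on C6 at the reactant end of the path and -0.26 e on C6 at the transition state. C7 carries -0.02 e on C7 at the reactant end of the path and 0.02 e on C7 at the transition state.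

Energies are all I have left. What follows is free energy (harmonic, 1 atm) at ωB97M-V/def2-TZVP on geometries from B3LYP-D3(BJ)/def2-SVP in the gas phase, with each barrier counted from the complex of the two partners, wherever nothing else is named. The step as a whole comes with a reaction energy of -37.6 kcal/mol between the minima at the two ends of the path, in free energy (harmonic, 1 atm) at ωB97M-V/def2-TZVP//B3LYP-D3(BJ)/def2-SVP in the gas phase.

What does a continuum medium do? At B3LYP-D3(BJ)/def2-SVP, in electronic energy, the SMD (solvation model based on density) continuum model of toluene in place of the gas phase raises the barrier, counted from the separated molecules, by 2.0 kcal/mol. At B3LYP-D3(BJ)/def2-SVP, in electronic energy, the SMD (solvation model based on density) continuum model of acetonitrile in place of the gas phase raises the barrier, counted from the separated molecules, by 3.2 kcal/mol.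

The last question is the height of the climb across the methods. With the saddle point and the minima on both sides kept as optimised at B3LYP-D3(BJ)/def2-SVP, the barrier in free energy (harmonic, 1 atm) above the complex of the two partners in the gas phase comes to 18.1 kcal/mol at B3LYP-D3(BJ)/def2-SVP, 17.0 kcal/mol at B3LYP-D3(BJ)/6-31G(d), 16.1 kcal/mol at PBE0-D3(BJ)/def2-SVP, 20.2 kcal/mol at ωB97X-D/def2-SVP and 21.8 kcal/mol at ωB97M-V/def2-TZVP. The blind forecast of 25.0 kcal/mol for the barrier in free energy (harmonic, 1 atm) above the complex of the two partners at ωB97M-V/def2-TZVP//B3LYP-D3(BJ)/def2-SVP in the gas phase came out 3.2 kcal/mol too high.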